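`C[C:5](F)=[C:1]=O.CC(C)[CH:7]=[O:2]>>CC(C)[C@@H:7]1[C@@:5](C)(F)[C:1](=O)[O:2]1`

`CC[C:5](C)=[C:1]=O.CC(C)[CH:7]=[O:2]>>CC[C@:5]1(C)[C:1](=O)[O:2][C@H:7]1C(C)C`

Read from left to right, both reactions drawn here are of one class: each is a [2+2] cycloaddition of a ketene with a carbonyl compound to a beta-lactone.

Same in both: the aldehyde partner, with its carbonyl carbon C7 double-bonded to O2 and carrying an isopropyl group and a hydrogen, and a ketene whose central carbon C1 is double-bonded to its own oxygen and to C5, with a methyl group on C5. Of the two reactions drawn, the fluoro member stands on top and the ethyl member beneath it. In each, C5-C7 forms and C1-O2 forms, so the two molecules join at both ends of a new ring. C5-C1 drops to a single bond, and C7-O2 drops to a single bond. No atom leaves. The changed group is the other substituent on C5: a fluorine atom in the fluoro member, an ethyl group in the ethyl member, attached through its methylene carbon. It sits directly on a reacting atom, one that gains a bond. Each product is a beta-lactone with a four-membered ring. The ring runs C1, O2, C7, C5 and back to C1. C1 keeps its exocyclic oxygen as the lactone carbonyl, C7 keeps the isopropyl group and hydrogen, and C5 holds the methyl group plus fluorine or ethyl. C5 and C7 are both drawn as stereocentres.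

A gap is called only where it is larger than 1.0 kcal/mol; the two barriers have one kind of zero: the separated molecules; the numbers compared are electronic energies at B3LYP-D3(BJ)/def2-SVP; the energies in both media rest on the geometries optimised in the gas phase.

In the gas phase, the fluoro member has a barrier of 15.3 kcal/mol and the ethyl member one of 21.7 kcal/mol: the two lie 6.4 kcal/mol apart, and the fluoro member has the lower barrier.

For the fluoro member the barrier in a conductor-like polarizable continuum model of acetonitrile is 15.2 kcal/mol, for the ethyl member it is 22.3 kcal/mol, a gap of 7.1 kcal/mol with the fluoro member as the lower.

Between the gas phase and the conductor-like model of acetonitrile the two barriers move by -0.1 kcal/mol (the fluoro member) and +0.6 kcal/mol (the ethyl member); the gap, the ethyl member's barrier less the fluoro member's, goes from +6.4 kcal/mol to +7.1 kcal/mol: a move of 0.7 kcal/mol.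

Among 455 counted pairs that 355 reactions of the class form, barriers move by 0.9 kcal/mol in the median, gaps by 0.7 kcal/mol, each taken without its sign; in eight of ten pairs the gap moves by 1.5 kcal/mol at most; among the 332 pairs with a called gap in the gas phase the order is the same in the conductor-like model of acetonitrile for 306, the other way round for 5 and too close to call for 21; this pair is one of those counted.

For a further pair of this class, the gap in the conductor-like model of acetonitrile is usually found within 1.5 kcal/mol of the gap in the gas phase; the barriers themselves move somewhat further: 0.9 kcal/mol in the median against 0.7 kcal/mol, less than twice as far; these numbers are on the change of medium alone, not on how true the continuum model is.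

This pair's own move of the gap, 0.7 kcal/mol, lies within the 1.5 kcal/mol of eight in ten; the fluoro member has the lower barrier in the gas phase and in the conductor-like model of acetonitrile alike: the order holds.

How often such an estimate holds was counted on some computed cases of the class; for further cases it may hold less often.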